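The question: which bonds change in the step `C1CC([C:1]([C:9]2=[C:5]([CH3:6])CCC2)=[O:2])C1>>C1CC(/[C:1](=[C:9]2\CCC[C:5]2=[CH2:6])[OH:2])C1`, and what barrier does the calculation give for it?

In the reactant `[CH3:6][C:5]1=[C:9]([C:1](=[O:2])C2CCC2)CCC1`, a ketone, the carbonyl carbon C1 bears a cyclobutyl group and is bonded to C9, an alkene carbon of a cyclopentene ring. The other alkene carbon of that ring, C5, carries the methyl carbon C6, and H6 is one of the three hydrogens on C6. Neither C5 nor C9 bears a hydrogen. The carbonyl double bond and the ring double bond are conjugated through the single bond C9-C1, and O2 and C6 stand at the two ends of a chain of five atoms: O2, C1, C9, C5, C6. As drawn, from left to right, this step is a [1,5] sigmatropic shift of hydrogen from a methyl group, cis to the carbonyl group, to the oxygen of an enone or enal, giving a dienol.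

The H6-C6 bond breaks and the H6-O2 bond forms. C1-O2 drops to a single bond, C5-C9 drops to a single bond, C6-C5 rises to a double bond and C9-C1 rises to a double bond. New in the product `[CH2:6]=[C:5]1CCC/[C:9]1=[C:1](/[OH:2])C1CCC1` are the hydroxyl group on C1 and the terminal methylene group on C5, and the five-carbon ring now bears two adjacent exocyclic double bonds.

Electronic energies in the gas phase, barriers from the reactant at its lowest located minimum; both levels on geometries from B3LYP-D3(BJ)/def2-SVP. +1.1 kcal/mol: by so much this step's barrier moves from B3LYP-D3(BJ)/def2-SVP, 29.4 kcal/mol, to B3LYP-D3(BJ)/def2-TZVP, 30.5 kcal/mol. Computed alike, 225 steps of its class show a median move of +1.1 kcal/mol; eight of ten moves range from +0.7 kcal/mol to +1.7 kcal/mol: this step lies inside that span. Take the barrier at B3LYP-D3(BJ)/def2-SVP of a next step computed alike and add the median of its class; the barrier at B3LYP-D3(BJ)/def2-TZVP should lie within 0.6 kcal/mol of that: among the steps counted the allowance covered eight of ten or more. With no median added, this step's two barriers, 29.4 kcal/mol and 30.5 kcal/mol, are 1.1 kcal/mol apart; the median puts the sum at 30.5 kcal/mol, a distance of 0.0 kcal/mol: within the allowance. The 225 steps counted include this step.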